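What changes between the atoms when the azide adds to the cyano group in this step?

Start with the drawing, where each reacting atom carries its groups: `COC[N:4]=[N+:8]=[N-:3].CCS(=O)(=O)[C:9]#[N:7]>>CCS(=O)(=O)[c:9]1[n:4](COC)[n:8][n:3][n:7]1`. As drawn, from left to right, this step is a 1,3-dipolar cycloaddition of an organic azide to a cyano group.

On the left stands methoxymethyl azide. N4 carries a methylene carbon, and that carbon carries the oxygen of a methoxy group. N4 is double-bonded to the central nitrogen N8, which bears a formal plus charge and is double-bonded in turn to the terminal nitrogen N3, which bears a formal minus charge. Its partner is ethanesulfonyl cyanide. C9 is joined to the sulfur of an ethylsulfonyl group, that sulfur carries two oxygens by double bonds, and C9 is triple-bonded to N7.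

On the right stands one molecule, a tetrazole. It is a five-membered ring of four nitrogens and one carbon. Two bonds are new: N4-C9 forms, joining the substituted end of the azide to the cyano carbon, and N3-N7 forms, joining the terminal nitrogen of the azide to the cyano nitrogen. C9-N7, a triple bond on the left, is a ring bond on the right. The ring carries the ethylsulfonyl group on C9 and the methoxymethyl group on N4. N8 and N3 carry no formal charge in the product as drawn.

By reaction energy is meant the difference between the separate, relaxed molecules of the two sides; all energies are electronic energies in the gas phase; one set of geometries, optimised at B3LYP-D3(BJ)/def2-SVP, serves both levels. The reaction energy of this step is -36.8 kcal/mol at M06-2X/def2-TZVP, -39.3 kcal/mol at ωB97M-V/def2-TZVP: the reaction energy shifts by -2.5 kcal/mol. Within the class, over 31 counted steps, the same change of level shifts the reaction energy by -3.2 kcal/mol in the median, by -4.2 kcal/mol to -2.4 kcal/mol in eight of ten; this step, not one of those counted, lies inside that span. On a further step of the class, take 3.2 kcal/mol off its reaction energy at M06-2X/def2-TZVP to estimate the one at ωB97M-V/def2-TZVP, allowing 1.0 kcal/mol, as far as that span reaches from the median; the margin is on the shift between the two levels alone, not on how accurate either level is. For this step the rule yields -36.8 kcal/mol less 3.2 kcal/mol, that is -40.0 kcal/mol; at ωB97M-V/def2-TZVP the calculation gives -39.3 kcal/mol, 0.7 kcal/mol away, inside the margin; taken over unchanged, the value at M06-2X/def2-TZVP would lie 2.5 kcal/mol from the one at ωB97M-V/def2-TZVP.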